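`CC[NH+:7](CC)[BH3-:4].C[C:5](C(F)(F)F)=[O:3]`

Two ethyl groups sit on N7 in `CC[NH+:7](CC)[BH3-:4]`, beside H7 on the same nitrogen, and N7 is also bonded to B4, which holds H4 and two other hydrogens. In `C[C:5](C(F)(F)F)=[O:3]` a methyl group and a trifluoromethyl group sit on C5, and C5 is doubly bonded to O3. As drawn, the reaction is `CC[NH+:7](CC)[BH3-:4].C[C:5](C(F)(F)F)=[O:3]>>CC[N:7](CC)[BH2:4].C[C@@H:5](C(F)(F)F)[OH:3]`. The formal charges on the left are plus on N7 and minus on B4, and the right side of the drawing carries neither.

The step drawn here, read from left to right, is a transfer of two hydrogens from an amine borane to a carbonyl group.

The labels say which bonds are at stake. H7 leaves N7 and is found on O3; H4 leaves B4 and is found on C5. Two bonds form, H7-O3 and H4-C5, and two break, H7-N7 and B4-H4. C5-O3 drops to a single bond. The methyl and trifluoromethyl groups stay on C5 throughout the drawing, and the ethyl groups stay on N7.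

Several things remain open in these drawings. How high is the barrier? Where along the path does the transition state lie, and how many stages does the path have? Do H7-O3 and H7-N7, the two bonds at H7, change together or one after the other? And how far has each of the four bonds come at the transition state?

Two conventions are needed to follow the path. Unless something else is named, an energy here is an electronic energy at B3LYP-D3(BJ)/def2-SVP in the gas phase, and a barrier is counted from the complex of the two partners. For the bonds, by bond order is meant the Wiberg bond order in the IAO basis, by charge the IAO charge.

The path can now be followed from the reactant end. The atoms to look at are H7 and H4, each measured against N7 or B4 on one side and against O3 or C5 on the other. In the calculation, 1% into the stretch of the path in which the bonds change, the electronic energy at B3LYP-D3(BJ)/def2-SVP in the gas phase stands at 3.2 kcal/mol above the complex of the two partners; H7-O3 is 1.75 Å long (bond order 0.08), H4-C5 is 2.09 Å long (0.06), H7-N7 is 1.03 Å long (0.81), B4-H4 is 1.24 Å long (0.89).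

The next thing to look for along the stretch is the saddle point. The transition state lies at 41% of the stretch of the path in which the bonds change, and judged by how far the bond changes have come, the transition state is early. The path has a single stage. For the height of the saddle point, the calculation gives a barrier in electronic energy above the complex of the two partners at B3LYP-D3(BJ)/def2-SVP in the gas phase that comes to 6.5 kcal/mol. Right beside it stands a barrier in electronic energy above the complex of the two partners at ωB97M-V/def2-TZVP//B3LYP-D3(BJ)/def2-SVP in the gas phase that comes to 11.1 kcal/mol.

At this saddle point the four bonds can be set against one another, starting with the pair at H7. H7-O3 and H7-N7 are about equally far along at the transition state. And along the whole path? Along the path H7-O3 and H7-N7 change together. In numbers, H7-O3 is half changed at 50% of the stretch of the path in which the bonds change, and H7-N7 is half changed at 50% of that stretch.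

The pair at H4 comes next. Turning to these two bonds, B4-H4 and H4-C5 are about equally far along at the transition state. Set against the nitrogen side, B4-H4 is further along than H7-N7 at the transition state, and at the transition state, H7-N7 is less advanced than H4-C5. Over the stretch as a whole, B4-H4 is half changed at 42% of the stretch of the path in which the bonds change, and H4-C5 is half changed at 43% of that stretch.

Next to look at are the same four distances and bond orders near the far limit of the stretch, read against those of the opening point. 98% into the stretch of the path in which the bonds change, the electronic energy at B3LYP-D3(BJ)/def2-SVP in the gas phase stands at 13.0 kcal/mol below the complex of the two partners; H7-O3 is 0.98 Å long (bond order 0.80), H4-C5 is 1.11 Å long (0.86), H7-N7 is 1.96 Å long (0.06), B4-H4 is 1.89 Å long (0.07). At 98% of that stretch the path is not yet at its end: the energy there lies 7.0 kcal/mol above the minimum at the product end of the path. The step as a whole has a reaction energy in electronic energy between the minima at the two ends of the path at B3LYP-D3(BJ)/def2-SVP in the gas phase that comes to -20.0 kcal/mol.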